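`CCC[C-:2]([C:7](C)=[CH2:9])[N+:8](C)=[CH2:3]>>CCC[C:2]1=[C:7](C)[CH2:9][CH2:3][N:8]1C`

`C[C:7](=[CH2:9])[C-:2](c1cccc([N+](=O)[O-])c1)[N+:8](C)=[CH2:3]>>C[C:7]1=[C:2](c2cccc([N+](=O)[O-])c2)[N:8](C)[CH2:3][CH2:9]1`

One class holds both reactions shown: taken from left to right as drawn, either one is a 1,5-electrocyclisation of a C-vinyl azomethine ylide.

The propyl member and the 3-nitrophenyl member share one open-chain unit on the left-hand side. C2 bears a formal negative charge and is bonded to C7 and N8. N8 bears a formal positive charge, a methyl group and a double bond to the methylene carbon C3. C7 bears a methyl group and a double bond to the methylene carbon C9. The right-hand side of each reaction is a neutral five-membered ring with one nitrogen, its atoms running C2, C7, C9, C3, N8 and back to C2. C3-C9 forms and closes this ring. C2-C7 rises to a double bond. N8-C3 drops to a single bond, and C7-C9 drops to a single bond. The formal charges on C2 and N8 are gone.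

The one group changed from one member to the other stands on C2: a propyl group in the propyl member, a 3-nitrophenyl group in the 3-nitrophenyl member. On the left-hand side it sits directly on C2, an atom whose bonds change, and C2 links it to C7 and N8. On the right-hand side it sits on the same atom, now a ring carbon of the C2-C7 double bond and a neighbour of N8. In the 3-nitrophenyl member the nitro group stands at the meta position of the benzene ring, at a remove from the atoms whose bonds change.

In the solvent model no structure is relaxed again: reactants and products stand as optimised in the gas phase; a difference of 1.0 kcal/mol or less is too close to call; above that, the lower reaction energy is the more negative or less positive one; only the medium changes; the reaction energies stay electronic and at B3LYP-D3(BJ)/def2-SVP; either member's reaction energy is a difference between the reactant and the product, each at its lowest located minimum: right-hand side less left-hand side.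

The reaction energies in the gas phase are -45.6 kcal/mol (the propyl member) and -42.6 kcal/mol (the 3-nitrophenyl member), so that the propyl member lies 3.0 kcal/mol lower.

In a conductor-like polarizable continuum model of toluene the reaction energy of the propyl member is -45.1 kcal/mol and that of the 3-nitrophenyl member -41.8 kcal/mol, so that the propyl member lies 3.3 kcal/mol lower.

The difference, the 3-nitrophenyl member's reaction energy less the propyl member's, is itself a reaction energy: that of a formal exchange, the 3-nitrophenyl member's reaction run forwards and the propyl member's run backwards.

From the gas phase to the conductor-like model of toluene, +0.5 kcal/mol is the shift of the propyl member's reaction energy and +0.8 kcal/mol that of the 3-nitrophenyl member's; the difference was +3.0 kcal/mol and becomes +3.3 kcal/mol: a change of 0.3 kcal/mol.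

For this class the count runs over 154 pairs, which draw on 112 reactions: the median shift of a reaction energy is 0.8 kcal/mol in size, the median change of a difference 0.4 kcal/mol; eight in ten differences change by 0.7 kcal/mol or less; of 132 pairs with a lower member in the gas phase, that member is still the lower in the conductor-like model of toluene in 125, the other one in none, and the call is too close in 7; the pairs counted for the class include this pair.

Given a further pair from this class, no correction is applied: the difference in the gas phase is taken over in the conductor-like model of toluene, and eight times out of ten that misses by 0.7 kcal/mol or less; in 125 of the 132 ranked pairs the lower member stays the same; for a single reaction energy the median shift is 0.8 kcal/mol: at least twice a difference's 0.4 kcal/mol; whether the continuum model is right in itself, these counts do not say.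

This pair's own difference changes by 0.3 kcal/mol between the two settings, within the rule's 0.7 kcal/mol; the propyl member stays the lower member, in the gas phase and in the conductor-like model of toluene.

How often such an estimate holds was counted on some computed cases of the class; for further cases it may hold less often.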